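In `C/[CH:9]=[CH:2]/O.C[NH:7][CH:4]=O>>C[C@H:9]([C@@H:2](O)[CH:4]=O)[NH:7]C`, what has to happen to C4-C2, N7-C9, N7-C4 and C2-C9, and how high is the barrier of this step?

The steps classed with this one are steps that start from two molecules, taken from a public data set and computed anew; they share one pattern of bonds with it: a carbon-carbon bond forms, a carbon-nitrogen bond forms, a carbon-nitrogen bond breaks and a carbon-carbon double bond becomes a single bond. In the steps of one class the same bonds change and the same ones share an atom; the members have at most 10 non-hydrogen atoms.

Start with the two molecules as drawn. One is an enol: C2 and C9 are joined by a double bond, with the hydroxyl group and one hydrogen on C2, and a methyl group and one hydrogen on C9. The other is a formamide: C4 bears a doubly bonded oxygen and one hydrogen, and it is joined to N7, which bears a methyl group and one hydrogen. Two bonds form and one breaks. C4-C2 forms and N7-C4 is lost, while N7-C9 forms and C2-C9 drops to a single bond. At the saddle point, the reacting atoms C2, C4, N7 and C9 make up a ring of four atoms. In the product, C2 bears the hydroxyl group, one hydrogen, C9 and the formyl group built on C4, and C9 bears the methyl group, one hydrogen, C2 and the methylamino group built on N7.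

Measured from the separated molecules, the two barriers share one level, B3LYP-D3(BJ)/def2-SVP in the gas phase, which also gave geometries and harmonic frequencies; in this class two molecules meet at the saddle point. The energy that vibrations keep at absolute zero, the zero-point energy, differs between starting point and saddle point: that difference is added to the electronic barrier. The electronic barrier of this step, 48.3 kcal/mol, becomes 49.6 kcal/mol with zero-point energy: the correction amounts to +1.3 kcal/mol. In the 210 steps counted for this class the median correction is +1.1 kcal/mol, four in five from +0.3 kcal/mol to +1.9 kcal/mol; this step's correction lies inside that range. With 1.1 kcal/mol added, the electronic barrier met the barrier with zero-point energy within 0.8 kcal/mol in at least four of five counted steps; the same serves for a further step of the class. The rule's answer for this step is 49.4 kcal/mol, the calculated barrier 49.6 kcal/mol; they part by 0.2 kcal/mol: inside the margin.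

How often such an estimate holds was counted on some computed cases of the class; for further cases it may hold less often.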